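Groups on the reacting atoms in `C[C:6](/[CH:5]=[C:8](/c1ccoc1)[CH:2]=[CH2:9])=[C:3]=O>>C[C:6]1=[CH:5][C:8](c2ccoc2)=[CH:2][CH2:9][C:3]1=O`: C3 is the central carbon of the ketene, doubly bonded to the oxygen and to C6, and C6 carries a methyl group and C5. At the other end of the chain, C9 is the terminal methylene of a vinyl group whose inner carbon C2 is attached to C8, and C8 also bears the furan ring, joined through one of its carbons. C5, with one hydrogen, links C6 to C8. As drawn, from left to right, this step is a six-electron ring closure of a dienylketene to a cyclohexa-2,4-dienone. The new bond is C3-C9, which joins the ketene carbon to the vinyl terminus. C3-C6 drops to a single bond, and C6-C5 rises to a double bond. C5-C8 drops to a single bond, and C8-C2 rises to a double bond. C2-C9 drops to a single bond. In `C[C:6]1=[CH:5][C:8](c2ccoc2)=[CH:2][CH2:9][C:3]1=O` the ring has six members, in the sequence C3, C6, C5, C8, C2, C9. C3 is now a ring ketone carbon flanked by C6 and C9, and C9 is a ring methylene. The furan-bearing C8 stands across the ring from C3. No structure was relaxed in a solvent model: each such model acts on the gas-phase geometries as they are; the barriers told here are electronic energies, all at B3LYP-D3(BJ)/def2-SVP; every barrier is taken from the minimum at the reactant end of the path. The barrier of this step is 6.5 kcal/mol in the gas phase, 6.1 kcal/mol in a conductor-like polarizable continuum model of acetonitrile; that makes a shift of -0.4 kcal/mol. Across the 67 steps counted in this class, a median shift of -0.4 kcal/mol is found, and a span of -0.5 kcal/mol to -0.1 kcal/mol for eight of ten; this step, itself counted, lies within that span. Should a further step of the class come up, the class's rule gives that step's barrier in the conductor-like model of acetonitrile as the one in the gas phase less 0.4 kcal/mol, the margin being 0.3 kcal/mol, the farthest that the span runs from its median; the margin is on the shift alone, not on how true the continuum model is; the margin of this class is larger than half of its median shift (0.3 kcal/mol against 0.4 kcal/mol): in eight of ten counted steps the barrier shifts the same way, by -0.5 kcal/mol at one end and -0.1 kcal/mol at the other. For the step at hand, 6.5 kcal/mol less 0.4 kcal/mol gives 6.1 kcal/mol, the very value computed in the conductor-like model of acetonitrile, to the tenth; the barrier in the gas phase, left as it is, lies 0.4 kcal/mol from the value computed in the conductor-like model of acetonitrile.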